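`Cc1ccc([C:1]#[N+:7][CH-:8][C:9](C)=[CH2:4])cc1`

Which bonds have to be made and broken among C1, N7, C8, C9 and C4? You can read them off the drawing: `Cc1ccc([C:1]#[N+:7][CH-:8][C:9](C)=[CH2:4])cc1>>Cc1ccc([C:1]2=[N:7][CH:8]=[C:9](C)[CH2:4]2)cc1`. The step drawn here, read from left to right, is a 1,5-electrocyclisation of a C-vinyl nitrile ylide. What does the reactant hold? You have a chain of five atoms. C1 is triple-bonded to N7, which carries the formal plus charge; N7 is joined to C8, a CH carbon with the formal minus charge; C8 is joined to C9, and C9 is double-bonded to the methylene end, C4. What sits on this chain? C1 bears a para-methylphenyl group and C9 bears a methyl group. Now the changes. C1-C4 forms, joining the two ends of the chain, and no bond breaks outright. C9-C4 drops to a single bond, C8-C9 rises to a double bond, and C1-N7 is triple in the reactant and double in the product. The product, `C[C:9]1=[CH:8][N:7]=[C:1](c2ccc(C)cc2)[CH2:4]1`, has a new five-membered ring and carries neither formal charge; C4 is now a ring methylene between C1 and C9.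

Barriers from the reactant at its lowest located minimum, in electronic energy, in the gas phase, on geometries optimised at B3LYP-D3(BJ)/def2-SVP. The barrier of this step: 13.6 kcal/mol at M06-2X/def2-TZVP; 10.6 kcal/mol at ωB97M-V/def2-TZVP; the move, -3.0 kcal/mol. Its class, 73 steps computed alike, has a median of -2.8 kcal/mol for that change, with eight of ten from -3.2 kcal/mol to -2.6 kcal/mol: this step lies inside that span. An estimate for a next step of the class computed alike: its barrier at M06-2X/def2-TZVP and the class's median on top, 0.4 kcal/mol either way, for the barrier at ωB97M-V/def2-TZVP; eight of ten or more of the counted steps bear that out. This step's own barriers, 13.6 kcal/mol at M06-2X/def2-TZVP and 10.6 kcal/mol at ωB97M-V/def2-TZVP, differ by 3.0 kcal/mol; with the median added the sum reads 10.8 kcal/mol and misses by 0.2 kcal/mol: within the allowance. None of the 73 steps counted is this step.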